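Two groups stand next to the reacting atoms in `C[C:4](=[CH2:1])[C:7](c1ccco1)=[N+:5]=[N-:3]>>C[C:4]1=[C:7](c2ccco2)[N:5]=[N:3][CH2:1]1`: a methyl group on C4 and, on C7, a furan ring joined through the ring carbon adjacent to its oxygen. The step drawn here, read from left to right, is a 1,5-electrocyclisation of a vinyldiazo compound to a 3H-pyrazole. The reactant holds a chain of five atoms, running C1, C4, C7, N5, N3. C1 is a terminal methylene carbon with two hydrogens, and it is double-bonded to C4. Neither C4 nor C7 carries a hydrogen. C7 is the diazo carbon, bound to C4, to the furan ring and to N5. N5 carries a formal positive charge, and N3, the terminal nitrogen, carries a formal negative one. C1 and N3 are the two ends of the chain. C1-N3 forms and closes a five-membered ring of C1, C4, C7, N5 and N3. C1-C4 drops to a single bond, and so does C7-N5. C4-C7 rises to a double bond within the ring, with the methyl group at one end and the furan ring at the other. The product carries no formal charges. The level is B3LYP-D3(BJ)/def2-SVP throughout, and the kind of energy is electronic; the structures are the gas-phase ones throughout, and a solvent model is laid on them in single-point calculations; as its zero a barrier has the reactant at its lowest located minimum. From a conductor-like polarizable continuum model of acetonitrile to the SMD (solvation model based on density) continuum model of acetonitrile this step's barrier goes from 22.3 kcal/mol to 21.8 kcal/mol, and the shift is -0.5 kcal/mol. Across the 97 steps counted in this class, the shifts centre on a median of -0.6 kcal/mol, with eight of ten inside -0.7 kcal/mol to -0.3 kcal/mol; this step, itself counted, lies within that span. Should a further step of the class come up, the barrier in the SMD model of acetonitrile is estimated as the one in the conductor-like model of acetonitrile less 0.6 kcal/mol; the margin on that is 0.3 kcal/mol, the farthest that the span runs from its median; that margin is on the change of model alone. With this step's own numbers the rule reads 22.3 kcal/mol less 0.6 kcal/mol, or 21.7 kcal/mol; computed in the SMD model of acetonitrile, the barrier is 21.8 kcal/mol, so that 0.1 kcal/mol lies between the two, inside the margin; had nothing been taken off, 0.5 kcal/mol would lie between the two.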